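`S(c1cc2[CH2:9][N:6]([C@H:5](c2cc1)[C:7]([NH:2]c1ccc(C(C(F)(F)F)(O)C(F)(F)F)cc1)=[O:1])[C:8]([CH2:3]OC)=[O:4])(CC1CC1)(=O)=O`
`C1C[C:10]2([N:14]([C:16](=[O:15])[c:13]3[cH:11]ccc(c3)Br)[CH2:12]1)CCN(C)CC2`

The bond that turns is C8-N6 in one compound and C16-N14 in the other, each time running from a carbonyl carbon to a ring nitrogen. The step, each time, is a turn about the carbon-nitrogen bond of a tertiary amide. Molecule A is `S(c1cc2[CH2:9][N:6]([C@H:5](c2cc1)[C:7]([NH:2]c1ccc(C(C(F)(F)F)(O)C(F)(F)F)cc1)=[O:1])[C:8]([CH2:3]OC)=[O:4])(CC1CC1)(=O)=O`, and molecule B is `C1C[C:10]2([N:14]([C:16](=[O:15])[c:13]3[cH:11]ccc(c3)Br)[CH2:12]1)CCN(C)CC2`. The source of the structures and energies is OrbMol v2, which is a neural network potential. Start with what the drawings share. In both, the turning nitrogen sits in a five-membered ring, with a ring methylene on one flank and a substituted ring carbon on the other, and the carbonyl oxygen has to pass those flanks. The differences at the axis lie in what each end carries. In molecule A, C8 bears a methoxymethyl arm through C3, and the nitrogen belongs to a ring fused to a benzene ring through both C5 and C9. C5 holds a side amide through C7, with O1 on C7, and H2 sits on the nitrogen of that amide, which also carries a benzene ring ending in a tertiary alcohol with trifluoromethyl groups. The fused benzene ring carries a cyclopropylmethyl sulfone. In molecule B, C16 bears a benzene ring through C13, with bromine meta to C13. C10 is a spiro centre shared with a piperidine ring that has a methyl group on its nitrogen, and C12 is a ring methylene.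

Take molecule A first. Energies are gas-phase electronic energy, measured from the starting form. The computation finds a barrier of 22.7 kcal/mol for molecule A. Each barrier comes from one starting conformer only. Counted from the start, the final form of molecule A is 5.2 kcal/mol higher, which leaves 17.5 kcal/mol for the reverse step of molecule A. At the outset C5 of molecule A stands on the side of O4, and at the finish C9 does. At the top C5 and C9 of molecule A straddle the carbonyl plane and lean toward O4. Now look at the axis itself. At the top C8-N6 of molecule A comes to 1.44 Å; it is 1.35 Å at the outset and 1.36 Å at the finish. The angle sum at N6 of molecule A is 359° at the outset, about 340° at the top and 359° at the finish. Then follow the side amide, where H2 and O4 part company. At the outset H2···O4 of molecule A is 1.9 Å, at the top 3.3 Å, at the finish 5.7 Å. The group joined through C5-C7 of molecule A turns as well; the torsion N6-C5-C7-O1 of molecule A goes from about 115° at the outset to 77° at the top and to about 25° at the finish.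

On the spiro side we find a 14.3 kcal/mol barrier for molecule B, with a return barrier of molecule B of 11.9 kcal/mol standing against it. The end of molecule B lies 2.4 kcal/mol above the start. At the outset C10 of molecule B stands on the side of O15, and at the finish C12 does. At the top C10 and C12 of molecule B straddle the carbonyl plane and lean toward O15. At the top C16-N14 of molecule B comes to 1.43 Å; it is 1.35 Å at the outset and 1.36 Å at the finish. At the outset the angle sum at N14 of molecule B is 359°, at the top about 340°, at the finish 359°. The aryl ring joins in. C16-C13 of molecule B turns as well on the way; the twist about C16-C13 (zero when flat) of molecule B moves from about 55° through about 0° at the top to about 65°.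

Now put the pair side by side. Molecule B passes over a barrier 8.4 kcal/mol lower than that of molecule A. Keep the drawings in view when you read that gap: the side amide belongs to molecule A alone, and the bromophenyl ring and spiro centre to molecule B alone. These molecules differ in more than the groups beside the axis. A word on the method for your file. Each molecule has one computed saddle point here, and others may exist. The energies trace back to a reference method. OrbMol v2 aims to copy ωB97M-V/def2-TZVPD.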